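Which bonds change when this allylic amine oxide rearranges, and what barrier comes with the step?

Look at the groups around the reacting atoms in the reaction as drawn: `C[N+:1](C)([O-:5])[CH2:8]/[CH:9]=[CH:2]/c1cc(F)cc(F)c1>>C[N:1](C)[O:5][C@H:2](c1cc(F)cc(F)c1)[CH:9]=[CH2:8]`. The step drawn here, read from left to right, is a [2,3]-Meisenheimer rearrangement of an allylic amine oxide.

Nitrogen N1 carries two methyl groups, the oxygen O5 and the methylene carbon C8, and the drawing gives it a formal positive charge, with the formal negative charge on O5. C8 is bonded to C9, and C9 is joined by a double bond to C2. C9 and C2 each bear one hydrogen. C2 also carries the aryl ring, a benzene ring with two fluorine atoms, both meta to the ring carbon attached to C2. The reacting atoms make up a chain of five: O5, N1, C8, C9 and C2, with O5 at one end and C2 at the other.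

One bond forms and one breaks. C2-O5 forms, joining the oxygen to the aryl-bearing carbon. C8-N1 breaks, taking the methylene carbon off nitrogen. Along the carbon chain, C9-C8 rises to a double bond and C2-C9 drops to a single bond. In the product, `[CH2:8]=[CH:9][C@H:2]([O:5][N:1](C)C)c1cc(F)cc(F)c1`, N1 and O5 are formally neutral, and O5 links N1 to C2. C2 is now a stereocentre bearing hydrogen, the aryl ring, O5 and a vinyl group that ends in C8.

Geometries from B3LYP-D3(BJ)/def2-SVP; on them electronic energies in the gas phase, barriers from the reactant at its lowest located minimum. Between B3LYP-D3(BJ)/def2-SVP and B3LYP-D3(BJ)/def2-TZVP this step's barrier moves by +2.3 kcal/mol: from 9.1 kcal/mol to 11.4 kcal/mol. Over 33 steps of the class, computed alike, that change has a median of +2.4 kcal/mol; its middle eight tenths run from +1.1 kcal/mol to +3.2 kcal/mol: this step lies inside that span. The barrier at B3LYP-D3(BJ)/def2-TZVP of a next step computed alike is estimated by its barrier at B3LYP-D3(BJ)/def2-SVP with the class's median added, give or take 1.3 kcal/mol: the sum lay that near in eight of ten or more of the steps counted. Left as it stands, this step's 9.1 kcal/mol at B3LYP-D3(BJ)/def2-SVP lies 2.3 kcal/mol from its barrier at B3LYP-D3(BJ)/def2-TZVP; once the median is added the distance is 0.1 kcal/mol (the sum: 11.5 kcal/mol): within the allowance. The 33 steps counted include this step. B3LYP-D3(BJ)/def2-TZVP puts this step's barrier too low: on the same geometries ωB97M-V/def2-TZVP gives 20.1 kcal/mol.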